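Here is the step as drawn: `CC(C)(C)[C:7]1=[CH:9][S:6][C@H:8]1C>>CC(C)(C)/[C:7](=[CH:8]\C)[CH:9]=[S:6]`. On the left stands a four-membered ring. Its atoms are C7, C9, S6 and C8. A tert-butyl group sits on C7, one end of the ring double bond. C9, the other end of that double bond, carries one hydrogen and is tied to the sulfur S6. C8 carries one hydrogen and a methyl group, and it is the one saturated carbon in the ring, drawn as a stereocentre. The methyl group therefore sits right on the carbon that holds the sulfur at the breaking bond, and the tert-butyl group sits on the neighbouring carbon.

As drawn, from left to right, this step is a four-electron ring opening of a 2H-thiete.

Reading the right side against the left, S6-C8 breaks, so the ring is gone. S6-C9 rises to a double bond, which leaves a carbon-sulfur double bond at the end of the chain. C7-C8 rises to a double bond, and C9-C7 drops to a single bond. The tert-butyl group stays on C7, and the methyl group stays on C8, now a carbon of that new double bond.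

Anyone planning around this ring wants plain numbers. How high is the barrier to opening it? What separates the ring from the open chain in energy? And how far do those numbers differ from one level to another?

The saddle point and the minima on both sides were optimised at B3LYP-D3(BJ)/def2-SVP in the gas phase, and every other level here is a single point on those geometries. Energies are given in electronic energy at B3LYP-D3(BJ)/def2-SVP in the gas phase and a barrier is counted from the reactant at its lowest located minimum, unless something else is named. For the ring opening, the calculation gives a barrier that comes to 23.8 kcal/mol in electronic energy above the reactant at its lowest located minimum at B3LYP-D3(BJ)/def2-SVP in the gas phase. The two ends of the step come with a 0.6 kcal/mol reaction energy in electronic energy between the reactant and the product, each at its lowest located minimum at B3LYP-D3(BJ)/def2-SVP in the gas phase.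

Next comes M06-2X/def2-TZVP. The ring opening now faces a barrier that comes to 30.0 kcal/mol in electronic energy above the reactant at its lowest located minimum at M06-2X/def2-TZVP//B3LYP-D3(BJ)/def2-SVP in the gas phase. The two ends of the step carry a 6.0 kcal/mol reaction energy in electronic energy between the reactant and the product, each at its lowest located minimum at M06-2X/def2-TZVP//B3LYP-D3(BJ)/def2-SVP in the gas phase. In electronic energy in the gas phase, the change from B3LYP-D3(BJ)/def2-SVP to M06-2X/def2-TZVP//B3LYP-D3(BJ)/def2-SVP raises the barrier, counted from the reactant at its lowest located minimum, by 6.2 kcal/mol.

Then comes PBE0-D3(BJ)/def2-TZVP. The ring opening here meets a barrier that comes to 28.1 kcal/mol in electronic energy above the reactant at its lowest located minimum at PBE0-D3(BJ)/def2-TZVP//B3LYP-D3(BJ)/def2-SVP in the gas phase. Between ring and open chain the calculation places a 6.8 kcal/mol reaction energy in electronic energy between the reactant and the product, each at its lowest located minimum at PBE0-D3(BJ)/def2-TZVP//B3LYP-D3(BJ)/def2-SVP in the gas phase. In electronic energy in the gas phase, the change from B3LYP-D3(BJ)/def2-SVP to PBE0-D3(BJ)/def2-TZVP//B3LYP-D3(BJ)/def2-SVP raises the barrier, counted from the reactant at its lowest located minimum, by 4.3 kcal/mol.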